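`O=S(=O)(c1ccccc1)[CH:8]=[N+:2]=[N-:4].CS[CH:1]=[CH2:6]`

A phenylsulfonyl group and one hydrogen sit on the diazo carbon C8, a methylthio group and one hydrogen sit on the alkene carbon C1, and the other alkene carbon, C6, is a methylene end: `O=S(=O)(c1ccccc1)[CH:8]=[N+:2]=[N-:4].CS[CH:1]=[CH2:6]>>CS[C@H:1]1[C@H:8](S(=O)(=O)c2ccccc2)[N:2]=[N:4][CH2:6]1`. As drawn, from left to right, this step is a 1,3-dipolar cycloaddition of a diazo compound to an alkene.

The diazo compound `[N-:4]=[N+:2]=[CH:8]S(=O)(=O)c1ccccc1` is a chain of C8, N2 and N4, drawn with a double bond from C8 to N2 and another from N2 to N4. It bears a formal positive charge on N2 and a formal negative charge on N4. The sulfur of its sulfonyl group is bonded to C8, to a phenyl ring and to two oxygens. The alkene `[CH2:6]=[CH:1]SC` has C1 and C6 joined by a double bond, and its sulfur links C1 to a methyl group. The product side holds one neutral molecule, `CS[C@@H:1]1[CH2:6][N:4]=[N:2][C@H:8]1S(=O)(=O)c1ccccc1`, which has no formal charges. C8-C1 forms between the diazo carbon and the sulfur-bearing alkene carbon. N4-C6 forms between the terminal nitrogen and the methylene carbon. No bond breaks as drawn. C8-N2 drops to a single bond, and C1-C6 drops to a single bond. The atoms C1, C8, N2, N4 and C6 make up a five-membered ring, in which N2 and N4 are joined by a double bond. The sulfonyl group and the methylthio group stand on the neighbouring ring atoms C8 and C1, each of which is a stereocentre with its configuration drawn.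

A reaction energy is the difference between the separate, relaxed molecules of the two sides; all energies are electronic energies in the gas phase; the geometries come from B3LYP-D3(BJ)/def2-SVP and stay the same at both levels. This step's reaction energy reads -38.8 kcal/mol at B3LYP-D3(BJ)/def2-SVP and -40.4 kcal/mol at ωB97M-V/def2-TZVP; the shift is -1.6 kcal/mol. Within the class, over 719 counted steps, the median shift is -5.9 kcal/mol, with eight of ten between -7.4 kcal/mol and -4.4 kcal/mol; this step, one of those counted, lies over that span. As to a further step of the class, the reaction energy at ωB97M-V/def2-TZVP is estimated as the one at B3LYP-D3(BJ)/def2-SVP less 5.9 kcal/mol, usually to within 1.5 kcal/mol, that span's farthest reach from its median; the margin tells how well the one level can stand in for the other in this class, not how accurate either is. For this step the rule yields -38.8 kcal/mol less 5.9 kcal/mol, that is -44.7 kcal/mol, where ωB97M-V/def2-TZVP gives -40.4 kcal/mol, 4.3 kcal/mol away, outside the margin.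

How often such an estimate holds was counted on some computed cases of the class; for further cases it may hold less often.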